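The cyclobutyl member is drawn as `O=[C:5]=[CH:1]Cl.C1CC([CH:3]=[O:9])C1>>O=[C:5]1[C@H:1](Cl)[C@H:3](C2CCC2)[O:9]1`, and the 3,5-difluorophenyl member as `O=[C:5]=[CH:1]Cl.Fc1cc(F)cc([CH:3]=[O:9])c1>>O=[C:5]1[C@@H:1](Cl)[C@@H:3](c2cc(F)cc(F)c2)[O:9]1`. Each of the two reactions drawn here, read from left to right, is a [2+2] cycloaddition of a ketene with a carbonyl compound to a beta-lactone.

The single change between the two structures is the group on C3: a cyclobutyl group in the cyclobutyl member, a 3,5-difluorophenyl group in the 3,5-difluorophenyl member. One partner in both reactions is chloroketene, in which C5 carries the terminal oxygen and is double-bonded to C1, while C1 carries chlorine and one hydrogen. The other partner is an aldehyde: C3 is the formyl carbon, with one hydrogen, and O9 is its oxygen. In both reactions the new bonds are C1-C3 and C5-O9. C1-C5 drops to a single bond, and C3-O9 drops to a single bond. The changed group is attached directly to C3, an atom that gains a bond. The cyclobutyl group is joined through one ring carbon, and the phenyl ring is joined in the same way, with its two fluorines meta to that carbon. Each product is a beta-lactone, with a ring of three carbons and one oxygen. In that ring, O9 is bonded to both C3 and C5, C1 bears the chlorine, C3 bears the changed group, and C5 keeps its carbonyl oxygen outside the ring.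

The two barriers have the same kind of zero: the separated molecules; all barriers here are electronic energies in the gas phase; gaps of 1.0 kcal/mol or less are left uncalled; the energies at both levels rest on the geometries optimised at B3LYP-D3(BJ)/def2-SVP. The barriers at M06-2X/def2-TZVP are 17.5 kcal/mol for the cyclobutyl member and 19.3 kcal/mol for the 3,5-difluorophenyl member: the cyclobutyl member has the lower barrier, by 1.8 kcal/mol. At ωB97M-V/def2-TZVP the calculation gives 16.6 kcal/mol for the cyclobutyl member and 19.1 kcal/mol for the 3,5-difluorophenyl member: the cyclobutyl member has the lower barrier, by 2.5 kcal/mol. The change from M06-2X/def2-TZVP to ωB97M-V/def2-TZVP moves the cyclobutyl member's barrier by -0.9 kcal/mol and the 3,5-difluorophenyl member's by -0.2 kcal/mol; the 3,5-difluorophenyl member's barrier less the cyclobutyl member's makes a gap of +1.8 kcal/mol before the change and of +2.5 kcal/mol after, a move of 0.7 kcal/mol. For the 461 pairs counted in this class, which 357 reactions make up, by size, the median move is 1.0 kcal/mol for a barrier and 0.2 kcal/mol for a gap, and eight gaps of ten move by 0.6 kcal/mol or less; of the 335 pairs whose gap is called at M06-2X/def2-TZVP, the order at ωB97M-V/def2-TZVP is the same in 322, the reverse in none and too close to call in 13; this pair is among those counted. When a further pair of the class is taken up, the estimate of the gap at ωB97M-V/def2-TZVP is the gap at M06-2X/def2-TZVP, to within 0.6 kcal/mol in eight cases of ten; a single barrier is another matter: its median move, 1.0 kcal/mol, is at least twice the gap's, 0.2 kcal/mol; what is counted is what the change of level does to a pair's gap, not the error of either level. Here the gap moves by 0.7 kcal/mol, which is beyond the allowance of 0.6 kcal/mol; the order of the two holds, with the cyclobutyl member the lower at M06-2X/def2-TZVP as at ωB97M-V/def2-TZVP.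

How often such an estimate holds was counted on some computed cases of the class; for further cases it may hold less often.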